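The bonds to make and break in `C[C:3]([CH3:10])=[C:5](C)[N-:1][N+:2]#[C:8]C1OCCO1>>C[C:3](=[CH2:10])/[C:5](C)=[N:1]\[N:2]=[CH:8]\C1OCCO1` are H10-C8, which forms, and H10-C10, which breaks. As drawn, from left to right, this step is a [1,6] shift of hydrogen from a methyl group, cis to the dipole on the far carbon of the vinyl group, to the nitrile carbon of an N-vinyl nitrile imine, giving an azine. This shift is one of two rival steps of this nitrile imine, and this calculation does not show it to beat the other, ring closure to a 4H-pyrazole. On the left, the reactant has a formal minus charge on N1 and a formal plus charge on N2, and a triple bond is drawn between N2 and C8. C8 carries a dioxolane ring and no hydrogen, attached through the ring carbon that lies between the two oxygens. The ring has five atoms, two of them oxygen. N1 is bonded to C5, which also carries a methyl group and is double-bonded to C3. C3 carries two methyl groups: an unlabelled one and C10, the one that holds H10. On the right, the azine has no formal charges. C10-C3 rises to a double bond, which leaves C10 as a methylene end with two hydrogens. C3-C5 drops to a single bond. C5-N1 rises to a double bond. N2-C8, triple on the left, is drawn as a double bond on the right. C8 now carries the former H10 and the dioxolane ring. C3 carries the unlabelled methyl group, and C5 its methyl group. The geometries come from B3LYP-D3(BJ)/def2-SVP and stay the same at both levels; each reaction energy is taken between the reactant and the product, each at its lowest located minimum; the energies are electronic, in the gas phase. At B3LYP-D3(BJ)/def2-SVP this step's reaction energy is -18.5 kcal/mol; at B3LYP-D3(BJ)/def2-TZVP it is -19.0 kcal/mol: a shift of -0.5 kcal/mol. Within the class, over 99 counted steps, the median shift is -1.4 kcal/mol, with eight of ten between -1.9 kcal/mol and -0.7 kcal/mol; among those counted, this step lies over that span. On a further step of the class, its reaction energy at B3LYP-D3(BJ)/def2-SVP less 1.4 kcal/mol stands for the one at B3LYP-D3(BJ)/def2-TZVP, allowing 0.7 kcal/mol (how far that span reaches from its median); the margin tells how well the one level can stand in for the other in this class, not how accurate either is. On this step: -18.5 kcal/mol less 1.4 kcal/mol gives -19.9 kcal/mol; at B3LYP-D3(BJ)/def2-TZVP the calculation gives -19.0 kcal/mol; the difference, 0.9 kcal/mol, is outside the margin; if the 1.4 kcal/mol is left out, the gap comes to 0.5 kcal/mol, which is less: this step fares better without the rule.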